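Which bonds have to be made and which broken, and between which labelled atoms? Read them off the reaction as drawn: `C[C:2]1=[C:1](C)[C@H:5](C2OCCO2)[C:7]1=O>>C[C:2](/[C:1](C)=[CH:5]/C1OCCO1)=[C:7]=O`. As drawn, from left to right, this step is an electrocyclic ring opening of a cyclobutenone to a vinylketene.

Take the reactant, `C[C:2]1=[C:1](C)[C@H:5](C2OCCO2)[C:7]1=O`. It holds a four-membered ring of C2, C1, C5 and C7, with a double bond between C2 and C1 and a carbonyl group at C7. What sits on those atoms? C1 and C2 each carry a methyl group. C5 is a stereocentre as drawn: it carries one hydrogen and a five-membered acetal ring with two oxygens, attached through the carbon between those oxygens. Now the product, `C[C:2](=[C:7]=O)/[C:1](C)=[CH:5]/C1OCCO1`: an open chain that ends in a ketene unit, with oxygen on C7. What breaks? C7-C5 breaks, and no bond forms between atoms that were apart. What becomes of the others? C1-C5 rises to a double bond, C7-C2 rises to a double bond, and C2-C1 drops to a single bond. Across C1-C5, the drawing places C2 and the acetal carbon trans to each other.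

Each barrier stands above the reactant at its lowest located minimum; every structure stays as optimised in the gas phase; a solvent model changes the energy alone; the level is B3LYP-D3(BJ)/def2-SVP throughout, and the kind of energy is electronic. In the gas phase this step's barrier is 27.8 kcal/mol; in a conductor-like polarizable continuum model of acetonitrile it is 29.5 kcal/mol: a change of +1.7 kcal/mol. Taking the 919 counted steps of the class together, the median of the shifts is +1.4 kcal/mol, and +0.4 kcal/mol to +2.1 kcal/mol is the span of eight in ten; this step, itself counted, lies within that span. For a further step that belongs to this class, the barrier in the gas phase plus 1.4 kcal/mol serves as the estimate of the one in the conductor-like model of acetonitrile; that estimate has a margin of 1.0 kcal/mol, the farthest that the span runs from its median; the margin is on the shift alone, not on how true the continuum model is; at 1.0 kcal/mol the margin is over half of the median's 1.4 kcal/mol: the rule says which way the barrier shifts rather than how far. Taking this step as the case, 27.8 kcal/mol plus 1.4 kcal/mol is 29.2 kcal/mol; computed in the conductor-like model of acetonitrile, the barrier is 29.5 kcal/mol; the gap, 0.3 kcal/mol, lies inside the margin; without the 1.4 kcal/mol of the rule the gap is 1.7 kcal/mol.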